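`O=[c:8]1[o:4][c:3](-c2ccc(-c3ccc(Br)cc3)s2)[n:6][s:7]1`

Look at the drawing with me, class. C3 bears a thienyl ring, and that ring bears a bromophenyl group at its far end. C8 is a carbonyl carbon with O4 and S7 on either side of it. N6 links C3 to S7. The heterocycle is a five-membered ring. Here is the step: `O=[c:8]1[o:4][c:3](-c2ccc(-c3ccc(Br)cc3)s2)[n:6][s:7]1>>O=[C:8]=[O:4].Brc1ccc(-c2ccc([C:3]#[N+:6][S-:7])s2)cc1`. The step drawn here, read from left to right, is a loss of carbon dioxide from a 1,3,4-oxathiazol-2-one to a nitrile sulfide.

Which bonds must go? Two ring bonds break, C3-O4 and S7-C8. C8-O4 gains double-bond character, and C3-N6 gains triple-bond character.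

What would you expect from the structures alone? The forecaster reasoned that carbon dioxide would bring a strong gain from its second carbon-oxygen double bond, but that the nitrile sulfide would be a high-energy dipole with a weak nitrogen-sulfur bond. The forecaster expected the thienyl ring to stabilize the transition state and the product. The forecaster concluded that the effects would roughly cancel and that the fragmentation would be uphill in electronic energy. The forecaster argued that the barrier would come from cleaving two ring bonds while the dipole was only partly formed.

Now you need the ground rules: energies are given in electronic energy at ωB97M-V/def2-TZVP//B3LYP-D3(BJ)/def2-SVP in the gas phase, unless something else is named, and a barrier is counted from the reactant at its lowest located minimum. How high is the saddle point? The calculation places it at a barrier of 42.2 kcal/mol in electronic energy above the reactant at its lowest located minimum at ωB97M-V/def2-TZVP//B3LYP-D3(BJ)/def2-SVP in the gas phase. The blind forecast of 33.0 kcal/mol for the barrier in electronic energy above the reactant at its lowest located minimum at ωB97M-V/def2-TZVP//B3LYP-D3(BJ)/def2-SVP in the gas phase was 9.2 kcal/mol too low.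

Now walk through the kinds of energy. With zero-point terms included, you reach a barrier of 40.1 kcal/mol in electronic energy with zero-point energy above the reactant at its lowest located minimum at ωB97M-V/def2-TZVP//B3LYP-D3(BJ)/def2-SVP in the gas phase. Next comes a barrier of 40.7 kcal/mol in enthalpy above the reactant at its lowest located minimum at ωB97M-V/def2-TZVP//B3LYP-D3(BJ)/def2-SVP in the gas phase. The free energy of activation is the free-energy difference between the saddle point and the reactant, the quantity that enters the rate of a step. The harmonic treatment gives a barrier of 38.5 kcal/mol in free energy (harmonic, 1 atm) above the reactant at its lowest located minimum at ωB97M-V/def2-TZVP//B3LYP-D3(BJ)/def2-SVP in the gas phase. Treating the low modes after Grimme, you arrive at a barrier of 39.1 kcal/mol in free energy (low modes after Grimme, 1 atm) above the reactant at its lowest located minimum at ωB97M-V/def2-TZVP//B3LYP-D3(BJ)/def2-SVP in the gas phase. And the standard state? Change it and you read a barrier of 38.5 kcal/mol in free energy (harmonic, 1 M) above the reactant at its lowest located minimum at ωB97M-V/def2-TZVP//B3LYP-D3(BJ)/def2-SVP in the gas phase, and for the Grimme treatment a barrier of 39.1 kcal/mol in free energy (low modes after Grimme, 1 M) above the reactant at its lowest located minimum at ωB97M-V/def2-TZVP//B3LYP-D3(BJ)/def2-SVP in the gas phase.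

From where do you count? The minimum at the reactant end of the path is a starting point of its own, and from it you have a barrier of 42.2 kcal/mol in electronic energy above the minimum at the reactant end of the path at ωB97M-V/def2-TZVP//B3LYP-D3(BJ)/def2-SVP in the gas phase.

Where does the step lead? The step shows a reaction energy of 18.0 kcal/mol in electronic energy between the minima at the two ends of the path at ωB97M-V/def2-TZVP//B3LYP-D3(BJ)/def2-SVP in the gas phase. The path also shows a reaction energy of 7.8 kcal/mol in electronic energy between the minima at the two ends of the path at B3LYP-D3(BJ)/def2-SVP in the gas phase. The fragments show a reaction energy of 22.2 kcal/mol in electronic energy between the separate, relaxed molecules of the two sides at ωB97M-V/def2-TZVP//B3LYP-D3(BJ)/def2-SVP in the gas phase. The blind forecast of 8.0 kcal/mol for the reaction energy in electronic energy between the separate, relaxed molecules of the two sides at ωB97M-V/def2-TZVP//B3LYP-D3(BJ)/def2-SVP in the gas phase was 14.2 kcal/mol too low.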